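The reactant `CO[C@H](C)[C@@H](C)NN` is a four-carbon chain whose two inner carbons are both stereocentres, and both carry a heteroatom. With the reacting atoms labelled it reads `C[O:3][C@H:1](C)[C@@H:7](C)[NH:4]N`: C1 holds the methoxy oxygen O3, and its neighbour C7 holds N4, the inner nitrogen of a hydrazino group. The product `C[O:3][C@@H:7](C)[C@H:1](C)[NH:4]N` has the same skeleton, with the two substituents exchanged between the two carbons. Read off the drawings, four bonds are involved. C1-N4 forms and C7-O3 forms, while C1-O3 breaks and C7-N4 breaks. The bond between C1 and C7 stays in place, and the reacting atoms C1, C7, O3 and N4 form a ring of four atoms at the transition state. Reactant and product carry the same groups on the same kind of carbon.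

How high is the barrier of such an exchange, and what can be said of it ahead of a calculation on this molecule itself? The question calls for a set of related reactions to lean on.

The class is defined by the bonds that form and break (C1-N4 and C7-O3 form, and C1-O3 and C7-N4 break), by one reactant molecule and by the RGD1 data set, computed anew at B3LYP-D3(BJ)/def2-SVP; nothing else is shared by rule. The numbers of the class are counted over the 52 reactions of this class from the RGD1 data set that we have computed anew, each with a path of our own that joins its two ends.

A convention is needed for the energies: barriers are counted from the minimum at the reactant end of the path; unless something else is named they are given in electronic energy, in the gas phase, at ωB97M-V/def2-TZVP//B3LYP-D3(BJ)/def2-SVP. Over that set the calculations give a median barrier of the class of 80.5 kcal/mol in electronic energy above the minimum at the reactant end of the path. The upper end of the spread is marked by a 90th-percentile barrier of the class of 88.6 kcal/mol. The median is a number of the set; it is not this reaction's barrier.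

What does the card say for the present case? Here the class card's estimate of 80.6 kcal/mol for the barrier in electronic energy above the minimum at the reactant end of the path at ωB97M-V/def2-TZVP//B3LYP-D3(BJ)/def2-SVP in the gas phase, made without this reaction, came out 0.5 kcal/mol too high. How far such estimates lie from the calculated barriers across the set is described by a mean absolute error of 4.8 kcal/mol for the card's own estimate of the barrier in electronic energy (the median of the other members), each member left out in turn.

The estimate is not a calculation of this reaction. The located saddle point itself yields a barrier of 80.1 kcal/mol in electronic energy above the minimum at the reactant end of the path at ωB97M-V/def2-TZVP//B3LYP-D3(BJ)/def2-SVP in the gas phase. The two ends of the path are separated by a reaction energy of 0.0 kcal/mol in electronic energy between the minima at the two ends of the path at ωB97M-V/def2-TZVP//B3LYP-D3(BJ)/def2-SVP in the gas phase.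

The geometry of the saddle point remains. What separations do the four reacting bonds have there, and how do the card's lengths stand beside them? For the nitrogen bond that forms, the set has a median C1-N4 length of 1.69 Å at the transition states of the class, between a 10th-percentile C1-N4 length of 1.56 Å and a 90th-percentile C1-N4 length of 2.26 Å. For this molecule, the class card's estimate of 1.69 Å for C1-N4 at the transition state, made without this reaction, came out 0.09 Å too long. For the nitrogen bond that breaks, the class card's estimate of 1.68 Å for C7-N4 at the transition state, made without this reaction, came out 0.08 Å too long. On the oxygen side, the class card's estimate of 2.27 Å for C7-O3 at the transition state, made without this reaction, came out 0.12 Å too short, and the class card's estimate of 2.32 Å for C1-O3 at the transition state, made without this reaction, came out 0.07 Å too short. The optimised transition structure of this reaction has 1.60 Å for C1-N4 and 2.39 Å for C7-O3 and 2.39 Å for C1-O3 and 1.60 Å for C7-N4 at the transition state. For the two oxygen contacts, C7-O3 at the transition state, 2.39 Å, and C1-O3, 2.39 Å, are about the same. Where along the path does this structure lie? According to the calculation, this is a central transition state.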